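What does the step `C[Si-:4](C)[S@H+:6]CCC(F)F>>C[SiH:4](C)[S:6]CCC(F)F` change between its reacting atoms, and what does the calculation give for it?

In the reactant, two methyl groups sit on Si4, which bears a formal negative charge and carries no hydrogen. S6, bonded to Si4, bears a formal positive charge and carries H6 and a chain of two methylene units that ends in a difluoromethyl group. As drawn, from left to right, this step is a shift of a hydrogen from sulfur to silicon in the Lewis adduct of a silylene with a single thiol molecule, the second half of the insertion into the S-H bond, computed in the gas phase.

The reactant is a single molecule with its two formal charges on neighbouring atoms. Si4 has three substituents there, and S6 is drawn with a defined configuration. The product is a single neutral silyl sulfide, in which Si4 carries the two methyl groups, the former H6 and S6, while S6 has two substituents, Si4 and the chain. Si4-H6 is the new bond on the product side, and S6-H6 is gone: H6 passes from S6 to Si4.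

Each reaction energy is taken between the reactant and the product, each at its lowest located minimum; the geometries come from B3LYP-D3(BJ)/def2-SVP and stay the same at both levels; all energies are electronic energies in the gas phase. At B3LYP-D3(BJ)/def2-SVP this step's reaction energy is -54.3 kcal/mol; at ωB97M-V/def2-TZVP it is -56.9 kcal/mol; the shift is -2.6 kcal/mol. Over 141 counted steps of this class, the shift has its median at -1.7 kcal/mol; -2.5 kcal/mol to -0.9 kcal/mol holds eight of ten; this step is not among those counted; it lies under that span. For a further step of this class, take 1.7 kcal/mol off the value at B3LYP-D3(BJ)/def2-SVP, and the result estimates that step's reaction energy at ωB97M-V/def2-TZVP, usually to within 0.8 kcal/mol (how far that span reaches from its median); such a margin covers the move from one level to the other and says nothing of the error left at the second. Applied to this step, the rule turns -54.3 kcal/mol into -56.0 kcal/mol (less 1.7 kcal/mol), where ωB97M-V/def2-TZVP gives -56.9 kcal/mol, 0.9 kcal/mol away, outside the margin; without the median shift the two values lie 2.6 kcal/mol apart.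

How often such an estimate holds was counted on some computed cases of the class; for further cases it may hold less often.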